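On seeing `O=[N+]([O-])[C:5](/[CH:3]=[CH:6]/CCC[CH:1]=[CH2:4])=[CH2:8]>>O=[N+]([O-])[C:5]1=[CH:3][C@@H:6]2CCC[C@H:1]2[CH2:4][CH2:8]1` the forecaster thought of two partners inside one molecule: the conjugated diene over C8, C5, C3 and C6, and the terminal alkene of C1 and C4. The drawing supplies the rest of the frame. The nitro group sits on C5, and three methylene groups tie C6 to C1. C6-C1 and C8-C4 form as new bonds, C3-C5 rises to a double bond, and C6-C3, C5-C8 and C1-C4 each drop to a single bond. The product as drawn holds a five-membered ring fused to a six-membered ring, and it keeps the nitro group on a ring double bond.

As drawn, from left to right, this step is an intramolecular Diels-Alder reaction.

The forecaster reasoned that the nitro group would make the diene electron-poor. It judged the alkyl-substituted alkene to be unactivated and expected no strong donor-acceptor pairing between the partners. That absence should push the barrier up. The forecaster argued that the tether should remove much of the translational and rotational cost of a bimolecular version. It also expected the trans arrangement to make awkward demands on the tether. The forecaster concluded with one figure for the free energy barrier.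

For the two new bonds, the forecaster reasoned that polarization by the nitro group should decide their lengths at the saddle point. It expected C8 to be the most electrophilic carbon of the diene, and it expected C4 to be the most accessible and most nucleophilic end of the alkene. The forecaster inferred that C8-C4 should be the shorter bond at the saddle point. It expected C6-C1 to be longer, since that bond should join two substituted carbons tied together by the tether. The forecaster also expected both bonds to stay well beyond their final lengths, and it expected a central transition state.

For what follows, here the level is ωB97M-V/def2-TZVP//B3LYP-D3(BJ)/def2-SVP in the gas phase, energies are told in free energy (harmonic, 1 atm) and a barrier is measured from the minimum at the reactant end of the path, save where something else is named. The calculation arrives at a 25.4 kcal/mol barrier above the minimum at the reactant end of the path, in free energy (harmonic, 1 atm) at ωB97M-V/def2-TZVP//B3LYP-D3(BJ)/def2-SVP in the gas phase. The blind forecast of 30.0 kcal/mol for the barrier in free energy (harmonic, 1 atm) above the minimum at the reactant end of the path at ωB97M-V/def2-TZVP//B3LYP-D3(BJ)/def2-SVP in the gas phase was 4.6 kcal/mol too high. Across the whole step the computed energies give a reaction energy of -34.1 kcal/mol between the minima at the two ends of the path, in free energy (harmonic, 1 atm) at ωB97M-V/def2-TZVP//B3LYP-D3(BJ)/def2-SVP in the gas phase. The path has a single stage.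

Now the geometry of the saddle point. The optimised structure has C6-C1 measuring 2.33 Å at the transition state. The forecast of 2.38 Å for C6-C1 was 0.05 Å too long, which counts as a hit. The same structure has C8-C4 measuring 2.20 Å. The forecast of 2.14 Å for C8-C4 was 0.06 Å too short, which counts as a hit. For comparison, the finished bicycle carries C6-C1 measuring 1.53 Å at the product end of the path and C8-C4 measuring 1.54 Å.

How far has the electronic reorganisation gone at that point? By bond order is meant the Wiberg bond order in the IAO basis, by charge the IAO charge, at B3LYP-D3(BJ)/def2-SVP. In these terms the saddle point holds a C6-C1 bond order of 0.28 at the transition state and a C8-C4 bond order of 0.39. Along the carbon frame, it holds a C3-C5 bond order of 1.30 and a C6-C3 bond order of 1.55. Beside them stand a C5-C8 bond order of 1.45 and a C1-C4 bond order of 1.54. Read as progress along the path, C6-C1 has made 28% of its change in bond order, and C8-C4 has made 39% of its change in bond order. On average the two forming bonds stand at 33% of their change in bond order, with a synchronicity of 0.84 at the transition state. The blind forecast that the transition state would be central does not hold: the saddle point is early.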